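`CC/[CH:4]=[N+:6](/C)[CH2-:1].CO[C:3]#[CH:5]>>CC[C@H:4]1[N:6](C)[CH2:1][CH:5]=[C:3]1OC`

`CC/[CH:4]=[N+:6](/C)[CH2-:1].CS[C:3]#[CH:5]>>CC[C@@H:4]1[N:6](C)[CH2:1][CH:5]=[C:3]1SC`

Taken from left to right as drawn, the one reaction is a 1,3-dipolar cycloaddition of an azomethine ylide to an alkyne and so is the other.

Both reactions start from the same azomethine ylide. Its C1 is a methylene end with a negative charge, N6 carries the positive charge and a methyl group, and N6 is double-bonded to C4, which bears an ethyl group. The other molecule on the left-hand side is a terminal alkyne with the triple bond C3-C5, where C5 carries a hydrogen. On the right-hand side each reaction has one neutral molecule, a five-membered ring made of N6, C1, C5, C3 and C4. Two bonds are new there: C4-C3 and C1-C5. C4-N6 drops to a single bond, the triple bond C3-C5 is now a double bond, and both formal charges are gone. No bond between two atoms is gone altogether. The one group that changes sits on C3: the methoxy member has a methoxy group there, bonded through oxygen, and the methylthio member has a methylthio group, bonded through sulfur. On the left-hand side C3 is an alkyne carbon; on the right-hand side it is a ring carbon of the double bond, joined to C4. On both sides the group stands directly on an atom whose bonds change.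

The same structures, optimised at B3LYP-D3(BJ)/def2-SVP, are used for both kinds of energy, and the harmonic frequencies come from that level; both reaction energies are defined alike: the difference between the separate, relaxed molecules of the two sides, with the left-hand side subtracted; the four reaction energies are computed at B3LYP-D3(BJ)/def2-SVP for the gas phase; two reaction energies within 1.0 kcal/mol of each other are too close to call; otherwise the more negative one is named as the lower; each free energy is that of ideal gases at 1 atm and 298.15 K; both reactions join two molecules into one; the entropy lost with the free motion of two molecules enters only the free energy, with a plus sign.

In electronic energy the methoxy member shows a reaction energy of -96.1 kcal/mol, the methylthio member one of -88.8 kcal/mol; the two differ by 7.3 kcal/mol, with the methoxy member the lower.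

In free energy, -76.2 kcal/mol is computed as the reaction energy of the methoxy member, -69.0 kcal/mol as that of the methylthio member, so that the methoxy member lies 7.2 kcal/mol lower.

Subtracting the methoxy member's reaction energy from the methylthio member's gives the energy of a formal exchange: the methylthio member's reaction forwards, the methoxy member's backwards.

From electronic energy to free energy, +19.9 kcal/mol is the shift of the methoxy member's reaction energy and +19.8 kcal/mol that of the methylthio member's; that takes the difference from +7.3 kcal/mol to +7.2 kcal/mol: a change of 0.1 kcal/mol.

From 374 reactions of this class 545 pairs were formed and counted: the median shift of a reaction energy is 17.7 kcal/mol in size, the median change of a difference 0.7 kcal/mol; eight in ten differences change by 1.6 kcal/mol or less; for the 468 pairs that can be ranked in electronic energy, the ranking in free energy is the same in 429, reversed in none and too close to call in 39; this pair is part of that count.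

Given a further pair from this class, estimate the difference in free energy by the one in electronic energy; eight times out of ten the two lie within 1.6 kcal/mol; the ranking is kept in 429 of 468 ranked pairs; for a single reaction energy the median shift is 17.7 kcal/mol, two times the difference's 0.7 kcal/mol or more; whether the harmonic treatment is right in itself, these counts do not say.

This pair's own difference changes by 0.1 kcal/mol between the two settings, within the rule's 1.6 kcal/mol; the methoxy member stays the lower member, in electronic energy and in free energy.

How often such an estimate holds was counted on some computed cases of the class; for further cases it may hold less often.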